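Start with what you can read off the drawing: `CO[C@H:6]1[C:1](=O)[CH:9]=[C:4]1OC(C)(C)C>>CO/[CH:6]=[C:4](\OC(C)(C)C)[CH:9]=[C:1]=O`. What sits on the reacting atoms? C6 carries a methoxy group and one hydrogen. C1 is the carbonyl carbon beside it. C4 carries a tert-butoxy group, and C9 is the ring carbon with one hydrogen between C4 and C1. The ring as drawn has four atoms.

Which bonds change? C1-C6 breaks, C1-C9 rises to a double bond, C4-C6 rises to a double bond, and C9-C4 drops to a single bond. The step drawn here, read from left to right, is an electrocyclic ring opening of a cyclobutenone to a vinylketene.

How high should the barrier be? The forecaster reasoned that the methoxy group on C6 would rotate outward and ease the opening. The forecaster argued that the tert-butoxy group on C4 would feed electron density into the forming diene. Opening the four-membered ring should keep the barrier below that of an ordinary carbon-carbon cleavage. The forecaster assumed that the unsubstituted ring would already be costly to open, and that the two alkoxy groups would remove only part of that cost.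

And the end point? The open form should gain from its extended conjugation, but a ketene would sit above a conjugated ring ketone. The forecaster concluded that the product would lie above the reactant.

Now to the calculation: the level is ωB97M-V/def2-TZVP//B3LYP-D3(BJ)/def2-SVP in the gas phase and the energies are given in electronic energy, unless something else is named; a barrier is counted from the reactant at its lowest located minimum. The saddle point stands at a barrier of 26.8 kcal/mol in electronic energy above the reactant at its lowest located minimum at ωB97M-V/def2-TZVP//B3LYP-D3(BJ)/def2-SVP in the gas phase. The blind forecast of 26.0 kcal/mol for the barrier in electronic energy above the reactant at its lowest located minimum at ωB97M-V/def2-TZVP//B3LYP-D3(BJ)/def2-SVP in the gas phase came out 0.8 kcal/mol too low, which counts as a hit.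

What happens once the vibrations count? You get a barrier of 24.9 kcal/mol in electronic energy with zero-point energy above the reactant at its lowest located minimum at ωB97M-V/def2-TZVP//B3LYP-D3(BJ)/def2-SVP in the gas phase. Enthalpy is the next kind of energy, and there you find a barrier of 25.1 kcal/mol in enthalpy above the reactant at its lowest located minimum at ωB97M-V/def2-TZVP//B3LYP-D3(BJ)/def2-SVP in the gas phase. Free energy comes next, with a barrier of 24.4 kcal/mol in free energy (harmonic, 1 atm) above the reactant at its lowest located minimum at ωB97M-V/def2-TZVP//B3LYP-D3(BJ)/def2-SVP in the gas phase.

What about the soft vibrations? The treatment of low modes after Grimme gives each vibration an entropy between that of a harmonic oscillator and that of a free rotor, closer to the rotor the softer the vibration, while zero-point energy and enthalpy stay harmonic. With this treatment you arrive at a barrier of 24.7 kcal/mol in free energy (low modes after Grimme, 1 atm) above the reactant at its lowest located minimum at ωB97M-V/def2-TZVP//B3LYP-D3(BJ)/def2-SVP in the gas phase.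

And the standard state? The harmonic treatment gives a barrier of 24.4 kcal/mol in free energy (harmonic, 1 M) above the reactant at its lowest located minimum at ωB97M-V/def2-TZVP//B3LYP-D3(BJ)/def2-SVP in the gas phase. The treatment of low modes gives a barrier of 24.7 kcal/mol in free energy (low modes after Grimme, 1 M) above the reactant at its lowest located minimum at ωB97M-V/def2-TZVP//B3LYP-D3(BJ)/def2-SVP in the gas phase.

Where does the step lead? You find a reaction energy in electronic energy between the minima at the two ends of the path at B3LYP-D3(BJ)/def2-SVP in the gas phase that comes to 5.4 kcal/mol. You then meet a reaction energy in electronic energy between the minima at the two ends of the path at ωB97M-V/def2-TZVP//B3LYP-D3(BJ)/def2-SVP in the gas phase that comes to 9.3 kcal/mol. The calculation adds a reaction energy in electronic energy between the separate, relaxed molecules of the two sides at ωB97M-V/def2-TZVP//B3LYP-D3(BJ)/def2-SVP in the gas phase that comes to 7.8 kcal/mol. The blind forecast of 3.0 kcal/mol for the reaction energy in electronic energy between the separate, relaxed molecules of the two sides at ωB97M-V/def2-TZVP//B3LYP-D3(BJ)/def2-SVP in the gas phase came out 4.8 kcal/mol too low.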